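How high is the barrier in this step, `C[S@+:4]([CH2:3][C:6](Oc1ccccc1)=[CH2:9])[CH2-:8]>>C[S:4][CH2:8][CH2:9][C:6](Oc1ccccc1)=[CH2:3]`, and what does its transition state look like?

On seeing these structures, the forecaster pictured the carbanionic carbon C8 as a nucleophile poised on the positively charged sulfur S4, with an allyl fragment attached to the same sulfur. Let us read the drawing together before going on. On the left, S4 carries a methyl group, C8 and C3; C3 is joined to C6, C6 bears the phenoxy group, and C6 is double-bonded to C9. The formal charges are plus on S4 and minus on C8. On the right, the sulfur is neutral and bears the methyl group and C8, and C8 is joined to C9. As drawn, C9-C8 forms and C3-S4 breaks, while C9-C6 drops to a single bond and C6-C3 rises to a double bond. As drawn, from left to right, this step is a [2,3]-sigmatropic rearrangement of an allylic sulfonium or ammonium ylide.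

Let us take the height of the barrier first. The forecaster assumed one concerted, cyclic passage in which C8 would reach C9 as C3-S4 lengthened. The forecaster reasoned that the ylide would be a high-energy species, which should make the step easy. The forecaster expected the charges on sulfur and carbon to cancel as the neutral thioether and the shifted alkene appeared, and that should make the step strongly downhill. The forecaster thought that the barrier would mainly reflect two costs: aligning the envelope-shaped ring and stretching the weak carbon-sulfur bond. The forecaster reasoned that the phenoxy group on C6 would make C9 somewhat electron-rich, and this should work against attack by C8. The forecaster argued that the oxygen lone pair would also ease the partial positive character developing at C6, so the two effects should largely offset each other. From these points the forecaster inferred a figure for the barrier.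

The forecaster then turned to the geometry. The forecaster assumed that C3-S4 would be long and soft from the outset, so that it should stretch readily. The forecaster reasoned that C9-C8 would have to travel from a nonbonded distance down to a single bond. The forecaster concluded that making and breaking should be comparably advanced, so the transition state should be central. The forecaster pictured an exothermic process that would still need a well-formed ring.

Let us take the answer in the same order: energy, then lengths, then how far the bonds have come. Unless something else is named, barriers are counted from the minimum at the reactant end of the path and given in electronic energy, in the gas phase, at ωB97M-V/def2-TZVP//B3LYP-D3(BJ)/def2-SVP. For this step the calculation gives a barrier that comes to 6.6 kcal/mol in electronic energy above the minimum at the reactant end of the path at ωB97M-V/def2-TZVP//B3LYP-D3(BJ)/def2-SVP in the gas phase. The blind forecast of 14.0 kcal/mol for the barrier in electronic energy above the minimum at the reactant end of the path at ωB97M-V/def2-TZVP//B3LYP-D3(BJ)/def2-SVP in the gas phase proved 7.4 kcal/mol too high. The whole step carries a reaction energy of -56.8 kcal/mol in electronic energy between the minima at the two ends of the path at ωB97M-V/def2-TZVP//B3LYP-D3(BJ)/def2-SVP in the gas phase.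

Now the geometry. The reacting atoms form a ring of five atoms at the saddle point. The path opens with C3-S4 measuring 2.01 Å at the reactant end of the path. The optimised saddle point has C3-S4 measuring 2.30 Å at the transition state. The forecast of 2.40 Å for C3-S4 proved 0.10 Å too long, which counts as a hit. The path closes with C9-C8 measuring 1.53 Å at the product end of the path. Turning back to the saddle point, the computed structure has C9-C8 measuring 2.92 Å at the transition state. The forecast of 2.30 Å for C9-C8 proved 0.62 Å too short.

How far have the bonds come? The bond orders are of Wiberg's kind, in the IAO basis and the charges are IAO charges, at B3LYP-D3(BJ)/def2-SVP. The two bonds drawn as forming and breaking carry a bond order of 0.17 for C9-C8 at the transition state and a bond order of 0.39 for C3-S4. The neighbouring bonds carry a bond order of 1.24 for C6-C3, a bond order of 1.66 for C9-C6 and a bond order of 1.39 for S4-C8. C9-C8 has made 12% of its change in bond order, and C3-S4 has made 37% of its change in bond order. By this measure breaking is further along than making, whereas the forecaster expected the two to be comparably advanced. Across the pair, on average the two forming and breaking bonds stand at 25% of their change in bond order. The blind forecast that the transition state would be central does not hold: the transition state is early.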